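Read as drawn, the difluoromethyl member is `CC[c:1]1o[cH:7][cH:4][cH:2]1.FC(F)C[CH:3]=[O:5]>>CC[C@:1]12O[C@H:7]([CH:4]=[CH:2]1)[C@@H:3](CC(F)F)[O:5]2`. The furan ring of `CC[c:1]1[cH:2][cH:4][cH:7]o1` carries an ethyl group on C1 and a hydrogen on C7. The aldehyde `[O:5]=[CH:3]CC(F)F` brings its carbonyl group, C3 and O5, and two bonds form: C7-C3 and C1-O5. The fluoro member has the same furan and the same two new bonds, with the aldehyde `O=CCF` as its partner.

The one change lies off the reacting atoms. Each aldehyde has a methylene group on C3. In the fluoro member that methylene bears a fluorine atom directly; in the difluoromethyl member it bears the difluoromethyl group, which puts two fluorine atoms on the next carbon out.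

The forecaster reasoned that anything pulling electron density away from C3 and O5 should make the carbonyl a better acceptor and should lower the barrier. It reasoned that an inductive pull would fall off with each intervening bond. Two fluorine atoms at the distant position would then roughly match one at the near position, but would probably not exceed it. The larger difluoromethyl group was also expected to cost a little on approach. The forecaster expected the fluoro member to have the lower barrier and guessed a definite size for the gap.

Here the level is ωB97M-V/def2-TZVP//B3LYP-D3(BJ)/def2-SVP in the gas phase, energies are told in electronic energy and a barrier is measured from the separated molecules, save where something else is named. The blind forecast that the fluoro member would have the lower barrier holds: the barrier in electronic energy above the separated molecules at ωB97M-V/def2-TZVP//B3LYP-D3(BJ)/def2-SVP in the gas phase for the difluoromethyl member, 19.4 kcal/mol, is higher than that for the fluoro member, 17.8 kcal/mol. As to the size of the gap, the blind forecast of 1.3 kcal/mol for the gap by which the fluoro member would lie below the other, both barriers taken in electronic energy above the separated molecules at ωB97M-V/def2-TZVP//B3LYP-D3(BJ)/def2-SVP in the gas phase, came out 0.3 kcal/mol too small, which counts as a hit. Put as one difference in the calculation, the barrier in electronic energy above the separated molecules at ωB97M-V/def2-TZVP//B3LYP-D3(BJ)/def2-SVP in the gas phase of the difluoromethyl member lies 1.6 kcal/mol above that of the fluoro member.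

Each transition state is exo, with the reacting atoms in a ring of six atoms. C3 carries the changed group. The new bond at C3 is C7-C3, and the other new bond is C1-O5. Bond orders are Wiberg bond orders in the IAO basis and charges are IAO charges, at B3LYP-D3(BJ)/def2-SVP. Taken bond against bond, at the transition state of the difluoromethyl member, C7-C3 is further along than C1-O5, and at the transition state of the fluoro member, C7-C3 is further along than C1-O5. For the geometry and charges of the reacting atoms, the two members are about the same in the C7-C3 distance, the C1-O5 distance, the charge on C7, the charge on C1, the charge on C3 and the charge on O5, all at the transition state. As for the place of the saddle point on the path, the transition state is central in both members. For the end of the step, the reaction energy in electronic energy between the separate, relaxed molecules of the two sides at ωB97M-V/def2-TZVP//B3LYP-D3(BJ)/def2-SVP in the gas phase for the fluoro member, -4.6 kcal/mol, and that for the difluoromethyl member, -4.0 kcal/mol, are about the same. With the energies of the geometry optimisation itself, the barrier in electronic energy above the separated molecules at B3LYP-D3(BJ)/def2-SVP in the gas phase for the fluoro member, 15.6 kcal/mol, is lower than that for the difluoromethyl member, 18.0 kcal/mol.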